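Let us put up the bonds to make and break in `[CH2:5]=[S+:1][O-:2].FC(F)(F)c1ccc([C:3]#[CH:9])cc1>>FC(F)(F)c1ccc([C:3]2=[CH:9][CH2:5][S:1][O:2]2)cc1`. Two new bonds form, C5-C9 and O2-C3, and nothing is drawn as breaking outright. C5-S1 drops to a single bond, and C9-C3 drops to a double bond. We read the atoms one by one. On the left, S1 carries the formal positive charge and holds both the methylene carbon C5 and O2, which carries the formal negative charge. In the alkyne, C3 bears the ring with the trifluoromethyl group, and C9 bears the terminal hydrogen. On the right, the formal charges are gone, O2 sits on C3, and C5 sits on C9.

As drawn, from left to right, this step is a 1,3-dipolar cycloaddition of a sulfine (a thiocarbonyl oxide) to an alkyne.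

At the saddle point, the reacting atoms S1, O2, C3, C9 and C5 form a ring of five atoms. That saddle point and the minima on both sides are optimised at B3LYP-D3(BJ)/def2-SVP, and every other level on our board is a single point on those geometries. So we have open questions. What does going to each of the other levels do to the barrier of this one saddle point? How high is that barrier at each level? And what is the reaction energy at each?

What follows is electronic energy at B3LYP-D3(BJ)/def2-SVP in the gas phase wherever nothing else is named, with each barrier counted from the separated molecules. We take the shifts one line at a time. In electronic energy in the gas phase, the change from B3LYP-D3(BJ)/def2-SVP to M06-2X/6-311+G(d,p)//B3LYP-D3(BJ)/def2-SVP raises the barrier, counted from the separated molecules, by 5.7 kcal/mol. On the next line of the board, in electronic energy in the gas phase, the change from B3LYP-D3(BJ)/def2-SVP to PBE0-D3(BJ)/def2-TZVP//B3LYP-D3(BJ)/def2-SVP raises the barrier, counted from the separated molecules, by 4.5 kcal/mol. On the third line, in electronic energy in the gas phase, the change from B3LYP-D3(BJ)/def2-SVP to ωB97X-D/def2-TZVP//B3LYP-D3(BJ)/def2-SVP raises the barrier, counted from the separated molecules, by 11.4 kcal/mol.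

Now we write the barriers themselves, in the same order of levels. With the saddle point and the minima on both sides kept as optimised at B3LYP-D3(BJ)/def2-SVP, the barrier in electronic energy above the separated molecules in the gas phase comes to 9.7 kcal/mol at B3LYP-D3(BJ)/def2-SVP, 15.4 kcal/mol at M06-2X/6-311+G(d,p), 14.2 kcal/mol at PBE0-D3(BJ)/def2-TZVP and 21.1 kcal/mol at ωB97X-D/def2-TZVP.

We turn to the two ends of the step, the separated reactants and the product. For the geometry's own level we write down a reaction energy in electronic energy between the separate, relaxed molecules of the two sides at B3LYP-D3(BJ)/def2-SVP in the gas phase that comes to -66.5 kcal/mol. Beneath it goes a reaction energy in electronic energy between the separate, relaxed molecules of the two sides at M06-2X/6-311+G(d,p)//B3LYP-D3(BJ)/def2-SVP in the gas phase that comes to -64.1 kcal/mol. The next entry is a reaction energy in electronic energy between the separate, relaxed molecules of the two sides at PBE0-D3(BJ)/def2-TZVP//B3LYP-D3(BJ)/def2-SVP in the gas phase that comes to -56.5 kcal/mol. We close the column with a reaction energy in electronic energy between the separate, relaxed molecules of the two sides at ωB97X-D/def2-TZVP//B3LYP-D3(BJ)/def2-SVP in the gas phase that comes to -51.5 kcal/mol.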